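`C/[C:9](=[CH:8]/[CH-:2][N+:6](c1ccco1)=[CH2:7])[CH3:3]`

One bond has to be made and one has to be broken: H3-C7 forms and H3-C3 breaks, in the reaction `C/[C:9](=[CH:8]/[CH-:2][N+:6](c1ccco1)=[CH2:7])[CH3:3]>>C[C:9](/[CH:8]=[CH:2]\[N:6](c1ccco1)[CH3:7])=[CH2:3]`. As drawn, from left to right, this step is a [1,6] shift of hydrogen from a methyl group, cis to the dipole on the far carbon of the vinyl group, to the methylene end of a vinyl azomethine ylide, giving an N-methyl-1-aminodiene.

Start with the left side. C3 is a methyl carbon on C9 and carries H3. C9 bears a second methyl group as well, and that group stays a methyl group on the right side. C9 is double-bonded to C8, C8 is joined to C2, and C2 is joined to N6. The formal charges sit on N6, positive, and on C2, negative. N6 is double-bonded to C7, a methylene carbon, and it also carries a furan ring through the ring carbon next to the oxygen.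

On the right side the formal charges are gone. C7 is now a methyl carbon on N6, and C3 is a methylene end on C9. So H3 passes from C3 to C7, and the atoms between these two are C9, C8, C2 and N6. In the drawing, C3-C9 rises to a double bond, C9-C8 drops to a single bond, C8-C2 rises to a double bond and N6-C7 drops to a single bond.

The drawing leaves open where on this route the transition state stands and how high it stands. Energies are given in electronic energy at B3LYP-D3(BJ)/def2-SVP in the gas phase and a barrier is counted from the minimum at the reactant end of the path, unless something else is named. The charges are IAO charges and the bond orders are of Wiberg's kind, in the IAO basis. The path runs in one stage.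

The atom to look at on the way up is H3, placed between C3 and C7. Once 25% of the stretch of the path in which the bonds change lies behind, the electronic energy at B3LYP-D3(BJ)/def2-SVP in the gas phase has come to 1.3 kcal/mol above the minimum at the reactant end of the path; H3-C7 measures 1.69 Å (bond order 0.21), H3-C3 measures 1.18 Å (0.72).

Where does the transition state lie along this stretch? 33% of the stretch of the path in which the bonds change lies before the transition state.

How much of the change in bond order has taken place at that saddle point? The two forming and breaking bonds have made 25% of their change in bond order at the transition state, on average: by that measure (under 40% early, over 60% late) it is early; where it lies on the way, in per cent of the stretch, is another measure.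

How high is the saddle point? The calculation finds a 1.5 kcal/mol barrier in electronic energy above the minimum at the reactant end of the path at B3LYP-D3(BJ)/def2-SVP in the gas phase. Beside it stands a 3.6 kcal/mol barrier in electronic energy above the minimum at the reactant end of the path at ωB97M-V/def2-TZVP//B3LYP-D3(BJ)/def2-SVP in the gas phase.

On the far side of the saddle point, the atom to look at is again H3, with C7 and C3 on either side of it. Once 75% of the stretch of the path in which the bonds change lies behind, the electronic energy at B3LYP-D3(BJ)/def2-SVP in the gas phase has come to 16.3 kcal/mol below the minimum at the reactant end of the path; H3-C7 measures 1.11 Å (bond order 0.84), H3-C3 measures 1.76 Å (0.10).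

At 75% of that stretch the path is not yet at its end: the energy there lies 12.4 kcal/mol above the minimum at the product end of the path. The step as a whole has a -28.7 kcal/mol reaction energy in electronic energy between the minima at the two ends of the path at B3LYP-D3(BJ)/def2-SVP in the gas phase.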